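What does this sulfenic acid do to this alkyne, bond by bond?

Start with the groups at the reacting atoms in the drawing: `COC(=O)OC(C)(C)[C:5]#[CH:2].C[S:4][OH:6]>>COC(=O)OC(C)(C)[C:5](=[CH2:2])[S@@:4](C)=[O:6]`. The step drawn here, read from left to right, is a syn addition of a sulfenic acid to an alkyne over five centres, giving the vinyl sulfoxide.

On the left stand two molecules. The alkyne has C2 at its end, bearing one hydrogen, and C5 as its inner carbon. C5 is bonded to a carbon that carries two methyl groups and the oxygen of a methyl carbonate group. The sulfenic acid has S4 in the middle, bonded to a methyl group and to O6, and O6 bears H6.

On the right stands one molecule, the vinyl sulfoxide. C5 bears S4 there, and C2 is a methylene end that holds the former H6 beside the hydrogen it had in the alkyne. S4 carries its methyl group, C5 and O6, and its link to O6 is drawn double, where the acid has it single. Two bonds are new, C2-H6 and C5-S4. One is gone, O6-H6: H6 passes from O6 to C2. C2-C5, triple in the alkyne, is drawn double in the product.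

The geometries come from B3LYP-D3(BJ)/def2-SVP and stay the same at both levels; all energies are electronic energies in the gas phase; a reaction energy is the difference between the separate, relaxed molecules of the two sides. This step's reaction energy is -29.8 kcal/mol at M06-2X/def2-TZVP and -32.6 kcal/mol at ωB97M-V/def2-TZVP, a shift of -2.8 kcal/mol. Among the 289 steps counted for this class, the shift has its median at -2.9 kcal/mol; -3.4 kcal/mol to -2.6 kcal/mol holds eight of ten; this step is among those counted and lies inside that span. As to a further step of the class, the estimate of the reaction energy at ωB97M-V/def2-TZVP is the value at M06-2X/def2-TZVP less 2.9 kcal/mol, with a margin of 0.5 kcal/mol (how far the span above reaches from its median); that margin is on the change of level alone. Applied to this step, the rule turns -29.8 kcal/mol into -32.7 kcal/mol (less 2.9 kcal/mol); at ωB97M-V/def2-TZVP the calculation gives -32.6 kcal/mol; 0.1 kcal/mol apart, inside the margin.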